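`O=c1o[c:5](C(F)(F)F)[cH:2][cH:9][cH:8]1.CO[C:4]#[CH:6]>>CO[C:4]1=[CH:6][C@@H:8]2C(=O)O[C@@:5]1(C(F)(F)F)[CH:2]=[CH:9]2`

`O=c1o[c:5](C(F)(F)F)[cH:2][cH:9][cH:8]1.FC(F)(F)[C:4]#[CH:6]>>O=C1O[C@@:5]2(C(F)(F)F)[CH:2]=[CH:9][C@@H:8]1[CH:6]=[C:4]2C(F)(F)F`

The two reactions shown share their class: either one, taken from left to right as drawn, is a Diels-Alder reaction of a 2-pyrone with an alkyne.

One group separates the two reactions: the methoxy member has a methoxy group on C4 of the alkyne, and the trifluoromethyl member has a trifluoromethyl group there. On the left-hand side of each reaction stand two molecules: the pyrone, common to both members, and the alkyne, whose triple bond runs between C4 and C6, with a hydrogen on C6. On the right-hand side stands one bridged molecule with two rings, in which the carbonyl carbon and the ring oxygen of the pyrone form a bridge between C8 and C5.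

Two bonds are new on the right-hand side in both members: C8-C6 joins the pyrone to the hydrogen-bearing end of the alkyne, and C5-C4 joins the pyrone to the other end. No bond is gone outright. C6-C4 drops from a triple to a double bond. In the pyrone ring, C8-C9 and C2-C5 each drop to a single bond, and C9-C2 rises to a double bond. C5 and C8 each carry four single bonds on the right-hand side.

The changed group sits directly on an atom whose bonds change. On the left-hand side it is bonded to C4, one end of the triple bond, through oxygen in the methoxy member and through carbon in the trifluoromethyl member. On the right-hand side it is on C4 again, now a ring atom bonded to C5 by the new bond and to C6 by the double bond.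

Either member's reaction energy is a difference between the separate, relaxed molecules of the two sides: right-hand side less left-hand side; at neither level is a structure relaxed again: reactants and products stand as optimised at B3LYP-D3(BJ)/def2-SVP; reaction energies are ranked with their signs, the more negative being the lower, and not ranked at 1.0 kcal/mol or less apart; only the level changes; the reaction energies stay electronic and in the gas phase.

At B3LYP-D3(BJ)/def2-SVP the reaction energy of the methoxy member is -46.9 kcal/mol and that of the trifluoromethyl member -41.6 kcal/mol: the methoxy member is lower in reaction energy by 5.3 kcal/mol.

Taken at ωB97M-V/def2-TZVP, the reaction energy is -49.8 kcal/mol in the methoxy member's case and -43.3 kcal/mol in the trifluoromethyl member's; the two differ by 6.5 kcal/mol, with the methoxy member the lower.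

Run the trifluoromethyl member's reaction forwards and the methoxy member's backwards, on paper: the energy of that exchange is the trifluoromethyl member's reaction energy less the methoxy member's.

The step from B3LYP-D3(BJ)/def2-SVP to ωB97M-V/def2-TZVP changes the reaction energy of the methoxy member by -2.9 kcal/mol and that of the trifluoromethyl member by -1.7 kcal/mol; that takes the difference from +5.3 kcal/mol to +6.5 kcal/mol: a change of 1.2 kcal/mol.

In this class, where 533 pairs of 315 reactions are counted, by size, reaction energies shift by 1.9 kcal/mol in the median and differences change by 0.4 kcal/mol; eight in ten differences change by no more than 0.9 kcal/mol; 414 pairs can be ranked at B3LYP-D3(BJ)/def2-SVP, and at ωB97M-V/def2-TZVP the ranking is unchanged in 391, reversed in none and lost, as too close, in 23; that count includes this pair.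

Given a further pair from this class, the difference at B3LYP-D3(BJ)/def2-SVP is kept as the estimate at ωB97M-V/def2-TZVP, with 0.9 kcal/mol either way covering eight cases out of ten; in 391 of the 414 ranked pairs the lower member stays the same; single reaction energies are shifted at least twice as much, 1.9 kcal/mol against 0.4 kcal/mol in the median; what is measured is the change of level, not the error of either level.

This pair's own difference changes by 1.2 kcal/mol between the two settings, outside the rule's 0.9 kcal/mol; the ranking is the same both times: the methoxy member lies lower at B3LYP-D3(BJ)/def2-SVP and at ωB97M-V/def2-TZVP.

How often such an estimate holds was counted on some computed cases of the class; for further cases it may hold less often.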